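What sits on and next to the reacting atoms of `C[C:2]#[N+:5][O-:1].O=C1C=CC(=O)[CH:7]=[C:3]1Br>>C[C:2]1=[N:5][O:1][C@:3]2(Br)C(=O)C=CC(=O)[C@H:7]12`? In the nitrile oxide a methyl group sits on C2, and a triple bond joins C2 to N5, which carries a formal positive charge. N5 bears O1, which carries a formal negative charge. In the bromoquinone, a six-membered ring with two carbonyl groups, C3 bears a bromine atom and C7 a hydrogen atom, a double bond joins C3 to C7, and each of these two atoms stands next to a carbonyl carbon.

The step drawn here, read from left to right, is a 1,3-dipolar cycloaddition of a nitrile oxide to an alkene.

Which double bond of the ring takes part? It is the one between C3 and C7, on the side that bears the bromine. The other ring double bond, between two unlabelled carbons that each bear a hydrogen, stands unchanged in the product.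

Which end of the nitrile oxide meets which alkene carbon? The new bond C2-C7 forms at the carbon that bears hydrogen, and the new bond O1-C3 forms at the carbon that bears bromine.

What happens to the bonds already there? C7-C3 drops to a single bond, and C2-N5 drops from a triple to a double bond. Nothing breaks, and no atom leaves. At the saddle point the reacting atoms form a ring of five atoms.

What is new in the product? A five-membered ring of C2, N5, O1, C3 and C7 shares C7-C3 with the six-membered ring. C3 now bears the bromine and O1, C7 bears the hydrogen and C2, and N5 and O1 carry no formal charge.

Electronic energies in the gas phase, barriers from the separated molecules; both levels on geometries from B3LYP-D3(BJ)/def2-SVP. 12.4 kcal/mol at B3LYP/def2-SVP, 3.5 kcal/mol at B3LYP-D3(BJ)/def2-SVP: this step's barrier moves by -8.9 kcal/mol between the two. The 1,455 steps of its class computed alike show -7.7 kcal/mol in the median for that change, eight of ten between -9.1 kcal/mol and -6.3 kcal/mol: this step lies inside that span. Add the class's median to a barrier at B3LYP/def2-SVP: in eight of ten or more of these steps the sum lay within 1.4 kcal/mol of the barrier at B3LYP-D3(BJ)/def2-SVP; on a next step of the class allow for as much. For this step the sum is 4.7 kcal/mol and the barrier at B3LYP-D3(BJ)/def2-SVP 3.5 kcal/mol: 1.2 kcal/mol apart, within the allowance; with nothing added the two barriers lie 8.9 kcal/mol apart; this step is one of the 1,455 steps counted.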